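`O=C(C(F)(F)F)/[CH:4]=[S+:3]/[O-:5].C1COC(C[C:8]#[CH:7])O1`

Begin with the ring of five atoms in which the bonds change; read round it as C4, S3, O5, C7, C8 and back to C4. Here is the reaction as drawn: `O=C(C(F)(F)F)/[CH:4]=[S+:3]/[O-:5].C1COC(C[C:8]#[CH:7])O1>>O=C(C(F)(F)F)[C@H:4]1[S:3][O:5][CH:7]=[C:8]1CC1OCCO1`. As drawn, from left to right, this step is a 1,3-dipolar cycloaddition of a sulfine (a thiocarbonyl oxide) to an alkyne. This sulfine has two forms, and this step starts from the one with the larger group on carbon across from the oxygen; its barrier and reaction energy count from that form alone. To name the two molecules, partner A is `O=C(/[CH:4]=[S+:3]/[O-:5])C(F)(F)F`, which bears S3, C4 and O5, and partner B is `[CH:7]#[C:8]CC1OCCO1`, which bears C7 and C8.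

What can you read off the drawing? Two bonds form, C4-C8 and O5-C7. C4-S3 drops to a single bond, and C8-C7 goes from a triple bond to a double bond in the drawing. Now the groups: C4 carries a hydrogen and a carbonyl group bearing the trifluoromethyl group. C7 carries a hydrogen, and C8 carries a methylene leading to a ring with two oxygens. So what is open? How far has each new bond come at the saddle point? Which partner gives electrons? How high is the barrier, and where does the step end?

Take the geometry next. The optimised structure has C4-C8 at 2.30 Å and O5-C7 at 2.01 Å at the transition state. For comparison, the finished ring has C4-C8 at 1.52 Å at the product end of the path and O5-C7 at 1.35 Å.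

How far has the bonding come? Charges are IAO charges and bond orders are Wiberg bond orders in the IAO basis. In the calculation, C4-C8 stands at 31% of its change in bond order at the transition state, and O5-C7 stands at 34% of its change in bond order. O5-C7 and C4-C8 are about equally far along at the transition state. Over the whole path, along the path the bonds change in one stage. The two forming bonds have made 33% of their change in bond order on average at the transition state, and the transition state is early. And the bonds of the old framework? Here you find a C4-S3 bond order of 1.29 at the transition state and a C8-C7 bond order of 2.42.

Which partner gives electrons? From here on, energies come in. Unless the sentence names something else, read every energy as electronic energy at B3LYP-D3(BJ)/def2-SVP in the gas phase and every barrier as measured from the separated molecules. Among the frontier orbitals, the gap from the HOMO of partner B to the LUMO of partner A, 3.0 eV, is smaller than the gap from the HOMO of partner A to the LUMO of partner B, 9.2 eV. In the charges, partner B has given up 0.12 e of charge at the transition state, and partner A has taken up 0.12 e of charge at the transition state.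

Now the barrier. What does it cost to bend each partner into shape, and what does their contact pay back? The 14.5 kcal/mol of electronic energy to distort partner A, the 11.9 kcal/mol of electronic energy to distort partner B and the electronic interaction energy of -19.4 kcal/mol between them add up to the barrier of 7.0 kcal/mol in electronic energy above the separated molecules at B3LYP-D3(BJ)/def2-SVP in the gas phase.

Where does the step end? The calculation gives a -69.6 kcal/mol reaction energy in electronic energy between the separate, relaxed molecules of the two sides at B3LYP-D3(BJ)/def2-SVP in the gas phase. Oxidised sulfur needs a larger basis than def2-SVP. On the same geometries the more reliable ωB97M-V/def2-TZVP gives this step a barrier of 20.8 kcal/mol and a reaction energy of -56.2 kcal/mol.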